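`Br[C:8]([CH:7]=[CH2:4])=[CH2:5].O=[N+]([O-])c1cccc(C[CH:2]=[O:1])c1`

Notes on this step, for later. Start with the groups on the reacting atoms. Bromine sits on C8, which also carries the methylene end C5, and C7 links C8 to the other methylene end, C4. In the other molecule C2 is an aldehyde carbon double-bonded to O1, and its methylene arm runs to a benzene ring that carries a nitro group. The step as drawn: `Br[C:8]([CH:7]=[CH2:4])=[CH2:5].O=[N+]([O-])c1cccc(C[CH:2]=[O:1])c1>>O=[N+]([O-])c1cccc(C[C@@H:2]2[CH2:4][CH:7]=[C:8](Br)[CH2:5][O:1]2)c1`.

As drawn, from left to right, this step is a hetero-Diels-Alder reaction of a diene with a heterodienophile.

Two bonds form, C4-C2 and C5-O1. C2-O1 drops to a single bond, C7-C8 rises to a double bond, and C4-C7 and C8-C5 drop to single bonds. The transition state is endo, with its reacting atoms in a ring of six atoms.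

The forecaster reasoned that the bromine on C8 would make the diene somewhat less nucleophilic. It reasoned that a plain alkyl aldehyde with no Lewis acid would be a poor electronic match. The forecaster expected the oxygen end to be a poor partner for C5-O1. It thought the nitro group too distant to have a direct effect. The forecaster concluded that the step should be sluggish. The forecaster reasoned that the strong carbonyl pi bond should make this step release less energy than an all-carbon one. It reasoned that closing a six-membered ring should still release energy. The forecaster concluded that the step should run moderately downhill.

Convention from here on: energies are given in electronic energy at ωB97M-V/def2-TZVP//B3LYP-D3(BJ)/def2-SVP in the gas phase and a barrier is counted from the separated molecules, unless something else is named. The calculation finds a barrier of 23.6 kcal/mol above the separated molecules, in electronic energy at ωB97M-V/def2-TZVP//B3LYP-D3(BJ)/def2-SVP in the gas phase. As to the height of the climb, the blind forecast of 28.0 kcal/mol for the barrier in electronic energy above the separated molecules at ωB97M-V/def2-TZVP//B3LYP-D3(BJ)/def2-SVP in the gas phase came out 4.4 kcal/mol too high.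

Next come other levels for this one saddle point. Keeping the structures of the saddle point and of the minima on both sides as B3LYP-D3(BJ)/def2-SVP gave them, the barrier in electronic energy above the separated molecules in the gas phase is 16.6 kcal/mol at B3LYP-D3(BJ)/def2-SVP, 28.7 kcal/mol at B3LYP/6-31G(d), 15.9 kcal/mol at B3LYP-D3(BJ)/6-31G(d), 20.3 kcal/mol at M06-2X/6-31G(d) and 23.6 kcal/mol at ωB97M-V/def2-TZVP. Now the shifts, one at a time. To start with, going from B3LYP-D3(BJ)/def2-SVP to B3LYP/6-31G(d)//B3LYP-D3(BJ)/def2-SVP, in electronic energy in the gas phase, raises the barrier, counted from the separated molecules, by 12.1 kcal/mol. Then, going from B3LYP-D3(BJ)/def2-SVP to B3LYP-D3(BJ)/6-31G(d)//B3LYP-D3(BJ)/def2-SVP, in electronic energy in the gas phase, moves the barrier, counted from the separated molecules, by 0.7 kcal/mol: the two values count as about the same. The third comparison is this: going from B3LYP-D3(BJ)/def2-SVP to M06-2X/6-31G(d)//B3LYP-D3(BJ)/def2-SVP, in electronic energy in the gas phase, raises the barrier, counted from the separated molecules, by 3.7 kcal/mol.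

Four more shifts come next. For one solvent, going from the gas phase to a conductor-like polarizable continuum model of acetonitrile at B3LYP-D3(BJ)/def2-SVP, in electronic energy, raises the barrier, counted from the separated molecules, by 2.2 kcal/mol. With the other model of that solvent, going from the gas phase to the SMD (solvation model based on density) continuum model of acetonitrile at B3LYP-D3(BJ)/def2-SVP, in electronic energy, raises the barrier, counted from the separated molecules, by 2.1 kcal/mol. Changing solvent, going from the gas phase to a conductor-like polarizable continuum model of toluene at B3LYP-D3(BJ)/def2-SVP, in electronic energy, raises the barrier, counted from the separated molecules, by 1.2 kcal/mol. In the remaining case, going from the gas phase to the SMD (solvation model based on density) continuum model of toluene at B3LYP-D3(BJ)/def2-SVP, in electronic energy, raises the barrier, counted from the separated molecules, by 1.6 kcal/mol.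

Now where the step leads. The step has a reaction energy that comes to -19.7 kcal/mol between the minima at the two ends of the path, in electronic energy at ωB97M-V/def2-TZVP//B3LYP-D3(BJ)/def2-SVP in the gas phase. It also has a reaction energy that comes to -17.8 kcal/mol between the minima at the two ends of the path, in electronic energy at B3LYP-D3(BJ)/def2-SVP in the gas phase. The two sides show a reaction energy that comes to -30.2 kcal/mol between the separate, relaxed molecules of the two sides, in electronic energy at ωB97M-V/def2-TZVP//B3LYP-D3(BJ)/def2-SVP in the gas phase. The blind forecast of -19.0 kcal/mol for the reaction energy in electronic energy between the separate, relaxed molecules of the two sides at ωB97M-V/def2-TZVP//B3LYP-D3(BJ)/def2-SVP in the gas phase came out 11.2 kcal/mol too high.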